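`N#C[C:8](=[S:5])[O:7][c:6]1ccccc1`

C8 bears a cyano group, a doubly bonded sulfur S5 and a singly bonded oxygen O7, and O7 carries a phenyl ring through its ring carbon C6: `N#C[C:8](=[S:5])[O:7][c:6]1ccccc1>>N#C[C:8]([S:5][c:6]1ccccc1)=[O:7]`. The step drawn here, read from left to right, is a 1,3 shift of an aryl group from oxygen to sulfur in O-aryl thiono compounds. S5 is terminal, bonded to C8 alone, while O7 bridges C8 and C6. The ring is unsubstituted, with a hydrogen on each of its five other carbons, and C8 bears no hydrogen. O7 and S5 both stand on C8, which gives a three-atom chain with oxygen at one end and sulfur at the other; these two ends are the atoms between which C6 changes its attachment. C6-O7 breaks and C6-S5 forms. Within the chain, O7-C8 rises to a double bond and C8-S5 drops to a single bond. The product `N#C[C:8](=[O:7])[S:5][c:6]1ccccc1` has a carbonyl oxygen O7 on C8, and S5 now bears C6 as well as C8, linking the phenyl ring to the carbon that holds the cyano group. Barriers from the reactant at its lowest located minimum, in electronic energy, in the gas phase, on geometries optimised at B3LYP-D3(BJ)/def2-SVP. From B3LYP-D3(BJ)/def2-SVP to ωB97M-V/def2-TZVP this step's barrier goes from 43.6 kcal/mol to 45.5 kcal/mol: by +1.9 kcal/mol. Computed alike, 253 steps of its class show a median move of +1.6 kcal/mol; the middle eight tenths reach from +1.0 kcal/mol to +2.2 kcal/mol: this step lies inside that span. For a next step of this class computed alike, add the class's median to its barrier at B3LYP-D3(BJ)/def2-SVP and allow 0.6 kcal/mol either way for the barrier at ωB97M-V/def2-TZVP: eight of ten or more of the steps counted came within the allowance. With nothing added this step's barriers at B3LYP-D3(BJ)/def2-SVP and at ωB97M-V/def2-TZVP lie 1.9 kcal/mol apart; the class's median added gives a sum of 45.2 kcal/mol, 0.3 kcal/mol away: within the allowance. None of the 253 steps counted is this step.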